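I start with what is drawn. The hydroxy member is `C[C:5](C)([C:7](=O)O)[CH:1](N)[NH2:4]`, the hydrogen member `C[C:5](C)([CH:7]=O)[CH:1](N)[NH2:4]`. C5 is a quaternary carbon with two methyl groups. On one side it holds the carbonyl carbon C7, on the other C1. C1 bears a hydrogen and two amino groups, and one of those nitrogens is N4. The products tell me what must happen. For the hydroxy member the whole change reads `C[C:5](C)([C:7](=O)O)[CH:1](N)[NH2:4]>>C[C:5](C)=[CH:1]N.O=[C:7](O)[NH2:4]`. N4 ends up on C7, which means C7-N4 forms. C5-C7 breaks and C1-N4 breaks. The pair C5-C1 rises to a double bond. The reacting atoms C7, N4, C1 and C5 make a ring of four atoms at the transition state.

What varies? Only the group on C7, hydroxy or hydrogen. C7 is itself a reacting atom: it takes on one bond and gives up one.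

Now a guess from the structures alone. The forecaster reasoned that the approach of N4 to C7 would decide the matter. It reasoned that a carbonyl carbon with only a hydrogen beside the oxygen should take up a nucleophile eagerly. The hydroxy oxygen was expected to feed its lone pair into the carbonyl and to blunt that appetite. The forecaster expected the hydrogen member to have the lower barrier, and it thought that the gap would be moderate.

I need energies, and a convention: what follows is electronic energy at ωB97M-V/def2-TZVP on geometries from B3LYP-D3(BJ)/def2-SVP in the gas phase wherever nothing else is named, with each barrier counted from the minimum at the reactant end of the path. On the ranking, the blind forecast that the hydrogen member would have the lower barrier holds: the barrier in electronic energy above the minimum at the reactant end of the path at ωB97M-V/def2-TZVP//B3LYP-D3(BJ)/def2-SVP in the gas phase for the hydrogen member, 45.1 kcal/mol, is lower than that for the hydroxy member, 47.6 kcal/mol. For the size of the difference, the blind forecast of 5.0 kcal/mol for the gap by which the hydrogen member would lie below the other, both barriers taken in electronic energy above the minimum at the reactant end of the path at ωB97M-V/def2-TZVP//B3LYP-D3(BJ)/def2-SVP in the gas phase, came out 2.5 kcal/mol too large. I commit to the computed step between the two: the barrier in electronic energy above the minimum at the reactant end of the path at ωB97M-V/def2-TZVP//B3LYP-D3(BJ)/def2-SVP in the gas phase of the hydroxy member lies 2.5 kcal/mol above that of the hydrogen member.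

Next I look inside each transition state. A definition comes in here: charges are IAO charges and bond orders are Wiberg bond orders in the IAO basis, at B3LYP-D3(BJ)/def2-SVP. The varied group stands on C7. I ask about the new bond to nitrogen: the share of its change in bond order that N4-C7 has made at the transition state of the hydrogen member, 63%, and the share of its change in bond order that C7-N4 has made at the transition state of the hydroxy member, 65%, are about the same. Then the other bond at C7: the share of its change in bond order that C5-C7 has made at the transition state of the hydrogen member, 21%, and that at the transition state of the hydroxy member, 17%, are about the same. Then the bond that releases the nitrogen: the share of its change in bond order that C1-N4 has made at the transition state of the hydrogen member, 61%, is smaller than that at the transition state of the hydroxy member, 67%.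

Within each member I check the sequence. In the hydroxy case, at the transition state of the hydroxy member, C5-C7 is less advanced than C7-N4, and C1-N4 and C7-N4 are about equally far along at the transition state of the hydroxy member. In the hydrogen case, at the transition state of the hydrogen member, N4-C7 is further along than C5-C7, and C1-N4 is further along than C5-C7 at the transition state of the hydrogen member. As to position on the path, the transition state is central in both members.

Charges next, starting at the varied carbon: the charge on C7 at the transition state of the hydrogen member, 0.27 e, is more negative than that at the transition state of the hydroxy member, 0.51 e. Its neighbour in the ring: the charge on C5 at the transition state of the hydrogen member, -0.04 e, and that at the transition state of the hydroxy member, -0.03 e, are about the same. And the carbon that gives up the nitrogen: the charge on C1 at the transition state of the hydrogen member, 0.13 e, and that at the transition state of the hydroxy member, 0.14 e, are about the same.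

Where does each step end? Between the two end minima, the reaction energy in electronic energy between the minima at the two ends of the path at ωB97M-V/def2-TZVP//B3LYP-D3(BJ)/def2-SVP in the gas phase for the hydrogen member, -0.2 kcal/mol, and that for the hydroxy member, 0.3 kcal/mol, are about the same.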